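`O[C:1](O)=[O:8].C/[CH:2]=[CH:9]\N`

Start with the bonds: which ones have to be made and broken between C1, O8, C2 and C9 in `O[C:1](O)=[O:8].C/[CH:2]=[CH:9]\N>>C[CH:2]1[O:8][C:1](O)(O)[CH:9]1N`? The steps of one class all share one pattern of changing bonds between the same elements; in this step a carbon-carbon bond forms, a carbon-oxygen bond forms, a carbon-carbon double bond becomes a single bond and a carbon-oxygen double bond becomes a single bond; the members are steps that start from two molecules, taken from a public data set and computed anew. Of a structure only the changing bonds, and which of them have an atom in common, decide on membership; 10 non-hydrogen atoms is the largest member's size.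

What are you looking at? One molecule is carbonic acid, `[O:8]=[C:1](O)O`, in which C1 carries two hydroxyl groups and a double bond to O8. The other is the alkene `C/[CH:2]=[CH:9]\N`, and its double bond joins C2 to C9. What sits on those two carbons? C2 bears a methyl group and one hydrogen, and C9 bears an amino group and one hydrogen.

Now pair up the atoms, and you get the two new bonds: C9-C1 forms, joining the two molecules through carbon, and C2-O8 forms, joining them through oxygen. Each of the two double bonds you started with, C9-C2 and C1-O8, drops to a single bond. Where are the reacting atoms at the saddle point? C1, O8, C2 and C9 make up a ring of four atoms there.

What do you have at the end? The product `C[CH:2]1[O:8][C:1](O)(O)[CH:9]1N` is a four-membered ring of three carbons and one oxygen, with both hydroxyl groups on C1, the methyl group on C2 and the amino group on C9.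

Both barriers are electronic energies in the gas phase, counted from the separated molecules, on geometries from B3LYP-D3(BJ)/def2-SVP. Between M06-2X/def2-TZVP and ωB97M-V/def2-TZVP this step's barrier moves by -2.1 kcal/mol: from 62.1 kcal/mol to 60.0 kcal/mol. That move has a median of -1.5 kcal/mol in its class (193 steps computed alike) and runs from -2.3 kcal/mol to -0.9 kcal/mol in eight of ten: this step lies inside that span. Take the barrier at M06-2X/def2-TZVP of a next step computed alike and add the median of its class; the barrier at ωB97M-V/def2-TZVP should lie within 0.8 kcal/mol of that: eight of ten or more of the counted steps lay inside. With nothing added this step's barriers at M06-2X/def2-TZVP and at ωB97M-V/def2-TZVP lie 2.1 kcal/mol apart; adding the median gives 60.6 kcal/mol and leaves 0.6 kcal/mol: within the allowance. This step is itself among the 193 steps counted.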